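`CCC(=O)[N-:7][N+:3](C)=[CH2:5].FC(F)(F)[C:4]#[CH:2]`

I start with the groups on the reacting atoms. N7 bears a propanoyl group and a formal negative charge. N3, next to it, bears a methyl group, a formal positive charge and a double bond to the methylene carbon C5. In the alkyne, C4 bears a trifluoromethyl group and C2 bears a hydrogen. I write the reaction down: `CCC(=O)[N-:7][N+:3](C)=[CH2:5].FC(F)(F)[C:4]#[CH:2]>>CCC(=O)[N:7]1[N:3](C)[CH2:5][CH:2]=[C:4]1C(F)(F)F`.

The step drawn here, read from left to right, is a 1,3-dipolar cycloaddition of an azomethine imine to an alkyne.

Two bonds must form: C5-C2 and N7-C4. C5-N3 drops to a single bond. C2-C4 drops to a double bond. The product has a five-membered ring.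

What will the climb cost? The forecaster reasoned that the dipole would have to bend toward the alkyne. It reasoned that the alkyne would have to distort at both ends, and that the acyl group on N7 would raise the price. The forecaster thought that the trifluoromethyl group and a good orbital match should keep the cost down.

And what comes back at the end? The forecaster reasoned that two pi bonds would be traded for two new single bonds. It argued that the loss of charge separation in the dipole would help too. It expected a strongly exothermic step.

Now I need numbers. Energies are given in electronic energy at ωB97M-V/def2-TZVP//B3LYP-D3(BJ)/def2-SVP in the gas phase and a barrier is counted from the separated molecules, unless something else is named.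

The calculation gives a barrier of 9.9 kcal/mol at ωB97M-V/def2-TZVP//B3LYP-D3(BJ)/def2-SVP in the gas phase, in electronic energy, above the separated molecules. The blind forecast of 15.0 kcal/mol for the barrier in electronic energy above the separated molecules at ωB97M-V/def2-TZVP//B3LYP-D3(BJ)/def2-SVP in the gas phase lies 5.1 kcal/mol over the calculated value.

I go through the kinds of energy one at a time. Zero-point energy comes next, with a barrier of 10.8 kcal/mol at ωB97M-V/def2-TZVP//B3LYP-D3(BJ)/def2-SVP in the gas phase, in electronic energy with zero-point energy, above the separated molecules. Enthalpy brings a barrier of 10.5 kcal/mol at ωB97M-V/def2-TZVP//B3LYP-D3(BJ)/def2-SVP in the gas phase, in enthalpy, above the separated molecules. Then I take free energy and get a barrier of 23.6 kcal/mol at ωB97M-V/def2-TZVP//B3LYP-D3(BJ)/def2-SVP in the gas phase, in free energy (harmonic, 1 atm), above the separated molecules. Grimme's treatment of the low modes gives a barrier of 24.0 kcal/mol at ωB97M-V/def2-TZVP//B3LYP-D3(BJ)/def2-SVP in the gas phase, in free energy (low modes after Grimme, 1 atm), above the separated molecules.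

The standard state of a free energy for dissolved molecules is the fixed reference concentration, the molar one, at which each species is counted. The harmonic treatment on that footing gives a barrier of 21.7 kcal/mol at ωB97M-V/def2-TZVP//B3LYP-D3(BJ)/def2-SVP in the gas phase, in free energy (harmonic, 1 M), above the separated molecules. The low-mode treatment on that footing gives a barrier of 22.1 kcal/mol at ωB97M-V/def2-TZVP//B3LYP-D3(BJ)/def2-SVP in the gas phase, in free energy (low modes after Grimme, 1 M), above the separated molecules.

Now I keep the geometries and change the method. One set of structures, the saddle point and the minima on both sides as optimised at B3LYP-D3(BJ)/def2-SVP, gives a barrier in electronic energy above the separated molecules in the gas phase of 4.0 kcal/mol at B3LYP-D3(BJ)/def2-SVP, 8.2 kcal/mol at M06-2X/6-311+G(d,p), 6.6 kcal/mol at M06-2X/6-31G(d), 7.0 kcal/mol at ωB97X-D/def2-SVP and 9.9 kcal/mol at ωB97M-V/def2-TZVP. I set each one against the geometry's own level. With B3LYP-D3(BJ)/def2-SVP as the reference, M06-2X/6-31G(d)//B3LYP-D3(BJ)/def2-SVP gives a barrier, counted from the separated molecules, that is 2.6 kcal/mol higher, in electronic energy in the gas phase. With B3LYP-D3(BJ)/def2-SVP as the reference, ωB97X-D/def2-SVP//B3LYP-D3(BJ)/def2-SVP gives a barrier, counted from the separated molecules, that is 3.0 kcal/mol higher, in electronic energy in the gas phase. With B3LYP-D3(BJ)/def2-SVP as the reference, M06-2X/6-311+G(d,p)//B3LYP-D3(BJ)/def2-SVP gives a barrier, counted from the separated molecules, that is 4.2 kcal/mol higher, in electronic energy in the gas phase.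

The solvents are the last thing to check. At B3LYP-D3(BJ)/def2-SVP, in electronic energy, the SMD (solvation model based on density) continuum model of toluene in place of the gas phase moves the barrier, counted from the separated molecules, by 0.1 kcal/mol: the two values count as about the same. At B3LYP-D3(BJ)/def2-SVP, in electronic energy, a conductor-like polarizable continuum model of toluene in place of the gas phase moves the barrier, counted from the separated molecules, by 0.9 kcal/mol: the two values count as about the same. At B3LYP-D3(BJ)/def2-SVP, in electronic energy, the SMD (solvation model based on density) continuum model of acetonitrile in place of the gas phase moves the barrier, counted from the separated molecules, by 0.4 kcal/mol: the two values count as about the same. At B3LYP-D3(BJ)/def2-SVP, in electronic energy, a conductor-like polarizable continuum model of acetonitrile in place of the gas phase raises the barrier, counted from the separated molecules, by 1.5 kcal/mol.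

That leaves the far side of the saddle point. The step has a reaction energy of -65.8 kcal/mol at ωB97M-V/def2-TZVP//B3LYP-D3(BJ)/def2-SVP in the gas phase, in electronic energy, between the separate, relaxed molecules of the two sides. The blind forecast of -52.0 kcal/mol for the reaction energy in electronic energy between the separate, relaxed molecules of the two sides at ωB97M-V/def2-TZVP//B3LYP-D3(BJ)/def2-SVP in the gas phase lies 13.8 kcal/mol over the calculated value. The path has a reaction energy of -61.8 kcal/mol at ωB97M-V/def2-TZVP//B3LYP-D3(BJ)/def2-SVP in the gas phase, in electronic energy, between the minima at the two ends of the path. I also find a reaction energy of -61.2 kcal/mol at B3LYP-D3(BJ)/def2-SVP in the gas phase, in electronic energy, between the minima at the two ends of the path.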